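`C[C:8](N)=[O:2].C[CH:1](O)O>>C[C@:8](N)([OH:2])[C:1](C)(O)O` is the first reaction of this discussion, and `C[C:12](C)=[N:9][CH2:5]C.[O:7]=[CH2:10]>>C[C:12](C)([N:9]1[O:7][CH2:10]1)[CH2:5]C` is the second reaction. In the amide `C[C:8](N)=[O:2]`, C8 is the carbonyl carbon: it bears a methyl group and an amino group and is doubly bonded to O2, the carbonyl oxygen. In the geminal diol `C[CH:1](O)O`, C1 is the carbon that carries both hydroxyl groups, and beside them it bears a methyl group and the hydrogen H1. H1 is the single hydrogen on that carbon, and it takes its name from that carbon's label in the drawing. In the imine `C[C:12](C)=[N:9][CH2:5]C`, C12 is the carbon of the carbon-nitrogen double bond and bears two methyl groups. N9 is the nitrogen of that double bond, and its remaining substituent is an ethyl group, attached through C5, the methylene carbon of the group. In formaldehyde, `[O:7]=[CH2:10]`, C10 is the carbon and O7 the oxygen of the one double bond, and C10 bears two hydrogens that carry no label. No atom in either drawing bears a formal charge.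

Comparing the two sides of the first drawing gives the changes in the first reaction. Two bonds form, one breaks, and one changes its order. C1-C8 forms, and that link joins the two molecules through carbon. C1-H1 breaks and H1-O2 forms, which places the hydrogen on the former carbonyl oxygen. C8-O2 drops to a single bond. The product `C[C@:8](N)([OH:2])[C:1](C)(O)O` is one molecule with no ring in it. C8 now has four single bonds, to its methyl group, its amino group, O2 and C1, and it is drawn with a defined configuration. O2 has become a hydroxyl oxygen bearing the former H1. C1 keeps its methyl group and both hydroxyl groups and has exchanged H1 for C8. What was absent at the start is a carbon-carbon bond between the two former molecules and a third hydroxyl group. The amino group and both methyl groups pass through unchanged. At the saddle point of the first reaction the calculation has the reacting atoms in a ring of four atoms.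

Three bonds form in the second reaction, one breaks, and two change their order. C12-C5 forms and C5-N9 breaks, which carries the ethyl group from N9 to C12. C10-N9 forms and N9-O7 forms, which attaches both atoms of formaldehyde to the nitrogen. C12-N9 drops to a single bond, and C10-O7 drops to a single bond. The product `C[C:12](C)([N:9]1[O:7][CH2:10]1)[CH2:5]C` has a three-membered ring made of N9, O7 and C10. N9 now has three single bonds, to C12, O7 and C10, and the ethyl group is gone from it. C12 has four single bonds, to its two methyl groups, C5 and N9. O7 is bonded to N9 and C10 and bears no hydrogen. C10 keeps its two hydrogens. What was absent at the start is that ring, with a nitrogen-oxygen bond in it, and a carbon-carbon bond from the ethyl group to the carbon that bears the two methyl groups. Every bond to hydrogen stands unchanged on both sides of the second drawing.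

The two drawings can now be laid next to each other. Each reaction builds a new carbon-carbon bond at the carbon of a double bond, and that carbon ends with four single bonds. Each turns every double bond of its reactants into a single bond, and neither product has a double bond left. The reactants of each reaction have eight atoms other than hydrogen between them, drawn from carbon, nitrogen and oxygen. The two reactions part in what moves. The first reaction takes a hydrogen from carbon to oxygen, whereas the second reaction takes an ethyl group from nitrogen to carbon. The first product has no ring, and the second product has one. The first reaction has hydroxyl groups in one reactant and an amino group in the other; the second reaction has neither group. Read against each other, one or more of the bonds that form or break in the first reaction end at a hydrogen atom, in the second reaction none does; both start from two molecules and end as one; the two are paired because their electronic barriers lie within 5.0 kcal/mol, their heavy atoms within three, they share no molecule and are not of one class.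

The amide has five bonds to hydrogen and the diol six, while the imine has eleven and formaldehyde two. In each reaction the product has as many bonds to hydrogen as its two reactants have between them. Among those of the first reaction, one bond to carbon has been replaced by one bond to oxygen; among those of the second reaction, each stands where it stood. The drawings give the atoms joined on each side of each reaction, and they leave open in which sequence the bonds change.

The level is ωB97M-V/def2-TZVP on geometries from B3LYP-D3(BJ)/def2-SVP in the gas phase throughout; each barrier is counted from the separated molecules. Zero-point and thermal terms come from a frequency calculation at B3LYP-D3(BJ)/def2-SVP, at 298.15 K. For the first reaction, in kcal/mol: 78.2 in electronic energy, 75.5 with zero-point energy, 75.0 as an enthalpy, 88.4 as a free energy (harmonic, 1 atm), 86.4 as a free energy (low modes after Grimme, 1 M). The second reaction's barrier in kcal/mol: electronic energy 73.7; with zero-point energy 74.9; enthalpy 73.7; free energy (harmonic, 1 atm) 87.4; free energy (low modes after Grimme, 1 M) 84.9. At 298.15 K a move of the standard state from 1 atm to 1 M takes 1.9 kcal/mol (RT ln 24.46) off both free-energy barriers: two molecules become one saddle point in each reaction. What is left of the last step once the standard state is set aside, -0.1 in the first reaction and -0.6 kcal/mol in the second, is the low modes' treatment after Grimme.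

In electronic energy the first reaction's barrier is the higher by 4.5 kcal/mol, in free energy (low modes after Grimme, 1 M) by 1.5 kcal/mol: the gap has shrunk by 3.0 kcal/mol. Zero-point energy changes the first reaction's barrier less the second's by -3.9, the step to enthalpy by +0.7, the step to free energy by -0.3 and the last step by +0.5 kcal/mol: -3.0 kcal/mol in all, from +4.5 kcal/mol in electronic energy to +1.5 kcal/mol in free energy (low modes after Grimme, 1 M); a plus raises the first reaction's barrier against the second's. No other step moves the gap as far as zero-point energy does; in 57 of every 100 pairs of this kind (a hydrogen at the changing bonds in one reaction alone; both from two molecules to one) drawn as this one is, computed alike, in which one step leads at all, the same step leads; what zero-point energy gives, the step to enthalpy takes back in part. Zero-point energy shifts the first reaction's barrier by -2.7 and the second reaction's by +1.2 kcal/mol; 3.9 kcal/mol lies between the two steps, and the lower one is the first reaction's.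

The bond that breaks in the diol, C1-H1, sits on the carbon that also bears the two hydroxyl groups and a methyl group. Set beside the drawn bonds to hydrogen, above 2,500 cm-1 the first reaction has eleven modes in the two separate molecules and ten at the saddle point, the second thirteen and thirteen; in both the first count equals the number of bonds to hydrogen atoms; the first reaction has one such mode fewer at its saddle point and one bond to hydrogen that breaks, C1-H1; the second reaction has none fewer and none that breaks. With the stretches of those bonds to hydrogen set apart from everything else, the first reaction's zero-point step has -4.7 from the modes above 2,500 cm-1 and +2.0 kcal/mol from all other modes together, the second's -0.1 and +1.3 kcal/mol: the part of the modes above 2,500 cm-1 is the lower in the first reaction, by 4.6 kcal/mol. For the pair of the amide with the diol and the imine with formaldehyde, as in 67 of 100 pairs of this kind, the reaction with a hydrogen among the atoms whose bonds form or break has the lower zero-point step; this share is counted over all pairs of the kind, and asks only which zero-point step is the lower. The modes above 2,500 cm-1 are the stretches of the bonds to hydrogen; in the first reaction the hydrogen whose bond breaks has no such stretch at the saddle point, and that stretch's zero-point energy comes off the barrier; the modes above 2,500 cm-1 put 4.6 kcal/mol between the two zero-point steps, and all other modes together take back 0.7 kcal/mol of it.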